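`[H]/N=[C:3](C)\[C:2](C)=[C:6](\O)[O:7]C`

Let us draw the ring in which the bonds change: at the saddle point the reacting atoms C2, C3, O7 and C6 close a ring of four atoms. We start from `[H]/N=[C:3](C)\[C:2](C)=[C:6](\O)[O:7]C`. In this molecule C3 is the imine carbon, it carries a methyl group and is joined to C2. C2 bears a methyl group of its own and is double-bonded to C6, and C6 holds a hydroxyl group and the methoxy oxygen O7.

Now we read the products, `[H]/N=[C:3](/C)[O:7]C` and `C[C:2]#[C:6]O`. The methoxy oxygen has changed its partner: C3-O7 forms, and C6-O7 breaks. The link between the two fragments, C2-C3, breaks as well. What remains of C2 and C6 is drawn with a triple bond between them, in a small alkyne that keeps the hydroxyl group on C6 and the methyl group on C2. So one bond forms, two bonds break, and one molecule becomes two.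

The saddle point and the minima on both sides of it were optimised at B3LYP-D3(BJ)/def2-SVP, and every other level here is a single point on those geometries. Two questions are open on our board. How high is the barrier for this four-atom exchange? And how far does the number differ from one level to the other?

We settle the convention at this point: energies are given in electronic energy at B3LYP-D3(BJ)/def2-SVP in the gas phase, unless something else is named, and a barrier is counted from the minimum at the reactant end of the path.

For the barrier we write the three levels side by side: with the saddle point and the minima on both sides kept as optimised at B3LYP-D3(BJ)/def2-SVP, the barrier in electronic energy above the minimum at the reactant end of the path in the gas phase comes to 92.2 kcal/mol at B3LYP-D3(BJ)/def2-SVP, 91.8 kcal/mol at B3LYP/def2-SVP and 94.6 kcal/mol at ωB97M-V/def2-TZVP.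

The reaction energies get a line of their own. At the geometry's own level, the calculation gives a 31.7 kcal/mol reaction energy in electronic energy between the minima at the two ends of the path at B3LYP-D3(BJ)/def2-SVP in the gas phase. Beside it we put a 30.3 kcal/mol reaction energy in electronic energy between the minima at the two ends of the path at B3LYP/def2-SVP//B3LYP-D3(BJ)/def2-SVP in the gas phase. The third entry is a 32.1 kcal/mol reaction energy in electronic energy between the minima at the two ends of the path at ωB97M-V/def2-TZVP//B3LYP-D3(BJ)/def2-SVP in the gas phase.

Now the shifts of the barrier, in the same order of levels. To begin, set against B3LYP-D3(BJ)/def2-SVP, B3LYP/def2-SVP//B3LYP-D3(BJ)/def2-SVP moves the barrier, counted from the minimum at the reactant end of the path, by 0.4 kcal/mol, which counts as about the same, both in electronic energy in the gas phase. Then, set against B3LYP-D3(BJ)/def2-SVP, ωB97M-V/def2-TZVP//B3LYP-D3(BJ)/def2-SVP raises the barrier, counted from the minimum at the reactant end of the path, by 2.5 kcal/mol, both in electronic energy in the gas phase.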